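Question: in `C/[C:3](=[CH:6]/[CH:5]=[N:1]/C(F)F)[O:7][SiH:8](C)C>>C[C:3](/[CH:6]=[CH:5]\[N:1](C(F)F)[SiH:8](C)C)=[O:7]`, which bonds change between which labelled atoms, and what do those atoms carry? The step drawn here, read from left to right, is a 1,5-shift of a silyl group from oxygen to nitrogen.

N1-Si8 has to form and O7-Si8 has to break: one bond is made and one is lost. Four further bonds change their order, all of them in the open chain that links O7 to N1. That chain runs through five atoms: O7, C3, C6, C5 and N1. In the reactant, Si8 is bonded to O7 and bears one hydrogen and two methyl groups. O7 is singly bonded to C3. C3 carries a methyl group and a double bond to C6. C6 bears one hydrogen and is singly bonded to C5. C5 bears one hydrogen and a double bond to N1. N1 has two neighbours, C5 and the carbon of a difluoromethyl group. As drawn, O7 and C5 are cis across the C3-C6 double bond. Neither structure carries a formal charge.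

In the product, C3-O7 rises to a double bond, which makes C3 a ketone carbon that still bears its methyl group, and O7 has no silicon on it. C5-C6 rises to a double bond, with C3 and N1 cis across it as drawn. C6-C3 and N1-C5 each drop to a single bond. N1 now has three neighbours: C5, the difluoromethyl carbon and Si8, which still bears its hydrogen and its two methyl groups. The difluoromethyl group, the methyl group on C3 and the hydrogens on C5 and C6 take part in no bond change as drawn.

B3LYP-D3(BJ)/def2-SVP, gas phase, for energies, geometries and harmonic frequencies alike; in this class one molecule passes through the saddle point, and both barriers count from the reactant at its lowest located minimum. Added here is the change in zero-point energy, the energy that a molecule's vibrations keep even at absolute zero. In electronic energy 4.4 kcal/mol, with zero-point energy 4.8 kcal/mol: this reaction's correction comes to +0.4 kcal/mol. Four in five of 46 counted reactions of the class show a correction from +0.3 kcal/mol to +0.9 kcal/mol, median +0.5 kcal/mol. A margin of 0.4 kcal/mol around the electronic barrier plus 0.5 kcal/mol took in at least four in five of these reactions: keep it for a further reaction. This reaction's own sum, 4.9 kcal/mol, misses the computed 4.8 kcal/mol by 0.1 kcal/mol: inside the margin.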